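The diene `C[C:7]([CH:1]=[CH2:8])=[CH2:3]` carries a methyl group on its inner carbon C7, and the other inner carbon, C1, bears a hydrogen. Its end carbons are C3, bonded to C7, and C8, bonded to C1. The alkene `COC(=O)[C:4](F)=[CH2:9]` has a fluorine and the ester group on C4, while C9 is a bare methylene end.

Which ends can pair? On the para paths, drawn as `C[C:7]([CH:1]=[CH2:8])=[CH2:3].COC(=O)[C:4](F)=[CH2:9]>>COC(=O)[C@@:4]1(F)[CH2:8][CH:1]=[C:7](C)[CH2:3][CH2:9]1`, C8-C4 and C3-C9 form. On the meta paths, drawn as `C[C:7]([CH:1]=[CH2:8])=[CH2:3].COC(=O)[C:4](F)=[CH2:9]>>COC(=O)[C@@:4]1(F)[CH2:3][C:7](C)=[CH:1][CH2:8][CH2:9]1`, C8-C9 and C3-C4 form. Each pairing has an exo path and an endo path, and the reacting atoms form a ring of six atoms at each transition state.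

What should the structures alone lead one to expect? The forecaster reasoned that the empty orbital of the alkene would be most concentrated on C9. It reasoned that the filled orbital of the diene would be most concentrated on C3. The forecaster argued that the para pairing would join the large lobes on both partners. It expected that the meta pairing would leave those lobes unpaired and would bring C3 into direct contact with the heavily substituted C4. Both meta barriers should therefore lie above both para barriers. Within each pairing, the forecaster thought that the ester carbonyl would interact weakly with the diene on the endo path. Each endo barrier should lie below its exo partner, by a gap that should stay smaller than the gap between para and meta. The barriers should run from endo para through exo para and endo meta to exo meta.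

The level is ωB97M-V/def2-TZVP//B3LYP-D3(BJ)/def2-SVP in the gas phase, the energies are given in electronic energy and a barrier is counted from the separated molecules, unless something else is named. On the sequence of the four barriers, the blind forecast that the barriers would rise in the order the endo para path, the exo para path, the endo meta path and the exo meta path stays open: the calculation does not settle it: in rising order of the barrier in electronic energy above the separated molecules at ωB97M-V/def2-TZVP//B3LYP-D3(BJ)/def2-SVP in the gas phase: the endo meta path, 18.8 kcal/mol, and the endo para path, 18.9 kcal/mol, and the exo meta path, 19.5 kcal/mol, and the exo para path, 19.5 kcal/mol, about the same.

How do the two endo paths stand to each other? The barrier in electronic energy above the separated molecules at ωB97M-V/def2-TZVP//B3LYP-D3(BJ)/def2-SVP in the gas phase of the endo para path and that of the endo meta path lie 0.1 kcal/mol apart, which counts as about the same. The endo meta path and the endo para path lie too close to name a winner. Across the series, the calculation has a range of 0.7 kcal/mol between the lowest and the highest value of the barrier in electronic energy above the separated molecules at ωB97M-V/def2-TZVP//B3LYP-D3(BJ)/def2-SVP in the gas phase in the series.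

What do the bonds look like at the transition states? Charges are IAO charges and bond orders are Wiberg bond orders in the IAO basis, at B3LYP-D3(BJ)/def2-SVP. The transition state is early in all four paths. For the para pairing, the two forming bonds have made 34% of their change in bond order on average at the transition state of the exo para path, and the two forming bonds have made 35% of their change in bond order on average at the transition state of the endo para path. For the meta pairing, the two forming bonds have made 34% of their change in bond order on average at the transition state of the exo meta path, and the two forming bonds have made 34% of their change in bond order on average at the transition state of the endo meta path.

How evenly do the two new bonds grow? The exo para path has a synchronicity of 0.70 at the transition state of the exo para path, and the endo para path has a synchronicity of 0.68 at the transition state of the endo para path. C3-C9 is further along than C8-C4 at the transition state of the exo para path, and at the transition state of the endo para path, C3-C9 is further along than C8-C4. The exo meta path shows a synchronicity of 0.76 at the transition state of the exo meta path, and the endo meta path shows a synchronicity of 0.71 at the transition state of the endo meta path.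

What charges do the two alkene carbons carry at these points? The exo para path has a charge of 0.22 e on C4 at the transition state of the exo para path and a charge of -0.28 e on C9. The endo para path has a charge of 0.21 e on C4 at the transition state of the endo para path and a charge of -0.28 e on C9. The exo meta path has a charge of 0.23 e on C4 at the transition state of the exo meta path and a charge of -0.29 e on C9. The endo meta path has a charge of 0.22 e on C4 at the transition state of the endo meta path and a charge of -0.29 e on C9.

What does the whole reaction release? The four paths come, in rising order of the reaction energy in electronic energy between the separate, relaxed molecules of the two sides at ωB97M-V/def2-TZVP//B3LYP-D3(BJ)/def2-SVP in the gas phase: the endo para path, -49.8 kcal/mol, and the exo para path, -49.8 kcal/mol, and the endo meta path, -49.5 kcal/mol, and the exo meta path, -49.5 kcal/mol, about the same.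

A second set of barriers remains. The exo para path has a barrier on the exo para path of 12.5 kcal/mol in electronic energy above the separated molecules at B3LYP-D3(BJ)/def2-SVP in the gas phase. The exo meta path has a barrier on the exo meta path of 12.5 kcal/mol in electronic energy above the separated molecules at B3LYP-D3(BJ)/def2-SVP in the gas phase. The endo meta path has a barrier on the endo meta path of 10.8 kcal/mol in electronic energy above the separated molecules at B3LYP-D3(BJ)/def2-SVP in the gas phase. The endo para path has a barrier on the endo para path of 11.1 kcal/mol in electronic energy above the separated molecules at B3LYP-D3(BJ)/def2-SVP in the gas phase.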